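`COC/[N:3]=[CH:6]/[C:2](C)=[C:8](C)[CH3:7]`

The question is by what path H7 moves from C7 to N3 in the step `COC/[N:3]=[CH:6]/[C:2](C)=[C:8](C)[CH3:7]>>COC[NH:3]/[CH:6]=[C:2](/C)[C:8](C)=[CH2:7]`, and how high its barrier stands. N3 carries a methoxymethyl group and is double-bonded to C6, which carries one hydrogen. C6 is joined to C2, which carries a methyl group and is double-bonded to C8. C8 carries two methyl groups, and one of them is C7, the carbon that holds H7. The chain from C7 through C8, C2 and C6 to N3 holds five atoms. As drawn, H7-C7 breaks and H7-N3 forms. C7-C8 rises to a double bond, C2-C6 rises to a double bond, C8-C2 drops to a single bond and C6-N3 drops to a single bond. As drawn, from left to right, this step is a [1,5] sigmatropic shift of hydrogen from a methyl group, cis to the imine carbon and facing the lone pair of nitrogen, to the nitrogen of a 1-azadiene, giving a dienamine.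

The forecaster reasoned that a hydrogen shift across this conjugated chain would run in one stage. The forecaster expected the two sides of the reaction to lie close in energy, and it reasoned that the transition state should then sit centrally. The forecaster thought that H7-C7 would be roughly half broken when H7-N3 was roughly half formed, so that neither bond should change clearly ahead of the other. The forecaster argued that a bent, partly broken carbon-hydrogen bond would be what the barrier had to pay for. The forecaster reasoned that the nitrogen end would lower that barrier somewhat.

Here the level is B3LYP-D3(BJ)/def2-SVP in the gas phase, energies are told in electronic energy and a barrier is measured from the minimum at the reactant end of the path, save where something else is named. Bond orders are Wiberg bond orders in the IAO basis and charges are IAO charges. The atoms to watch are H7, C7 and N3, and the calculation follows them along the path. 6% of the way along the stretch of the path in which the bonds change, the electronic energy at B3LYP-D3(BJ)/def2-SVP in the gas phase lies 11.6 kcal/mol above the minimum at the reactant end of the path; H7-N3 measures 1.83 Å (bond order 0.08), H7-C7 measures 1.11 Å (0.86).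

Where does the transition state lie? 42% of the stretch of the path in which the bonds change lies before the transition state. The blind forecast that the transition state would be central holds: judged by how far the bond changes have come at the transition state, 49% on average (under 40% early, over 60% late), the transition state is central; the per cent of the stretch says where it lies on the way, which is another measure.

How high does that saddle point stand? The calculation gives a 26.2 kcal/mol barrier at ωB97M-V/def2-TZVP//B3LYP-D3(BJ)/def2-SVP in the gas phase, in electronic energy, above the minimum at the reactant end of the path. The path itself shows a 22.9 kcal/mol barrier at B3LYP-D3(BJ)/def2-SVP in the gas phase, in electronic energy, above the minimum at the reactant end of the path. The blind forecast of 33.0 kcal/mol for the barrier in electronic energy above the minimum at the reactant end of the path at B3LYP-D3(BJ)/def2-SVP in the gas phase was 10.1 kcal/mol too high.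

How do the bonds at H7 change along the stretch? H7-N3 has made half of its change by 43% of the stretch of the path in which the bonds change, and H7-C7 has made half of its change by 41% of that stretch. The blind forecast that the two bonds would change together along the path is left without a verdict here. As for the shape of the path, the forecast that the path would run in one stage holds: along the path the bonds change in one stage.

Then H7 comes up again, with its distances to N3 and C7. 98% of the way along the stretch of the path in which the bonds change, the electronic energy at B3LYP-D3(BJ)/def2-SVP in the gas phase lies 5.8 kcal/mol above the minimum at the reactant end of the path; H7-N3 measures 1.02 Å (bond order 0.83), H7-C7 measures 1.92 Å (0.06). At 98% of that stretch the path is not yet at its end: the energy there lies 6.4 kcal/mol above the minimum at the product end of the path. In the calculation the step carries a -0.6 kcal/mol reaction energy at B3LYP-D3(BJ)/def2-SVP in the gas phase, in electronic energy, between the minima at the two ends of the path.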